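The question is which barriers the four cycloaddition paths open to `C=C/C=C/OC(C)=O` and `C=CC(=O)OC` have, and what sets their transition states apart.

The answer starts from the drawn structures. In the diene `CC(=O)O/[CH:9]=[CH:5]/[CH:7]=[CH2:4]` the acetoxy group stands on C9 through its oxygen. C5 and C7 are the two inner carbons of the diene, and C4 is the bare methylene end at the far terminus. In the alkene `COC(=O)[CH:6]=[CH2:3]` the ester group stands on C6, and its neighbour C3 is a methylene end.

The fork lies in which end meets which. In the ortho connectivity C4-C3 and C9-C6 form, and the acetoxy and ester groups end up on neighbouring ring carbons. In the meta connectivity C4-C6 and C9-C3 form, and C3 stands in the ring between the two carbons that bear these groups. In each path C7-C5 rises to a double bond, while C4-C7, C5-C9 and C3-C6 each drop to a single bond. Each connectivity comes as an endo and an exo path with the same bonds, and in all four the reacting atoms form a ring of six atoms at the transition state, with the carbonyl of the ester group on C6 s-cis to the C3-C6 double bond. The endo ortho path leads to `COC(=O)[C@@H]1CCC=C[C@@H]1OC(C)=O`, the exo ortho path to `COC(=O)[C@@H]1CCC=C[C@H]1OC(C)=O`, the endo meta path to `COC(=O)[C@@H]1CC=C[C@H](OC(C)=O)C1` and the exo meta path to `COC(=O)[C@H]1CC=C[C@H](OC(C)=O)C1`.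

From the structures the forecaster reasoned that the oxygen on C9 would donate electron density into the diene and make C4 the more reactive end. It reasoned that the ester group on C6 would leave C3 as the end most ready to receive electrons. The forecaster expected that the best match would pair C4 with C3 and close C9-C6. Both meta paths should lie higher, with C4 meeting the ester-bearing C6 in a worse match. The forecaster judged that this mismatch would weigh more than the difference between endo and exo. The forecaster thought that the carbonyl of the ester group would interact with the developing pi system at C5 and C7 and lower the endo approach against the exo one. The forecaster expected that the endo ortho path would have the lowest barrier, with the exo ortho, endo meta and exo meta paths coming after it in that order.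

What follows is electronic energy at ωB97M-V/def2-TZVP on geometries from B3LYP-D3(BJ)/def2-SVP in the gas phase wherever nothing else is named, with each barrier counted from the separated molecules. The blind forecast that the barriers would rise in the order the endo ortho path, the exo ortho path, the endo meta path and the exo meta path holds as far as the calculation tells them apart: in rising order of the barrier in electronic energy above the separated molecules at ωB97M-V/def2-TZVP//B3LYP-D3(BJ)/def2-SVP in the gas phase: the endo ortho path, 13.4 kcal/mol, and the exo ortho path, 14.3 kcal/mol, about the same; the endo meta path, 15.8 kcal/mol; the exo meta path, 17.4 kcal/mol.

For the two ortho paths, the calculation finds that the barrier in electronic energy above the separated molecules at ωB97M-V/def2-TZVP//B3LYP-D3(BJ)/def2-SVP in the gas phase of the exo ortho path and that of the endo ortho path lie 0.9 kcal/mol apart, which counts as about the same. The endo ortho path and the exo ortho path lie too close to name a winner. Between the two endo paths, the barrier in electronic energy above the separated molecules at ωB97M-V/def2-TZVP//B3LYP-D3(BJ)/def2-SVP in the gas phase of the endo meta path lies 2.4 kcal/mol above that of the endo ortho path. For the pair that differs in both connectivity and shape, the barrier in electronic energy above the separated molecules at ωB97M-V/def2-TZVP//B3LYP-D3(BJ)/def2-SVP in the gas phase of the endo ortho path lies 4.0 kcal/mol below that of the exo meta path.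

What remains is how the transition states differ. By bond order is meant the Wiberg bond order in the IAO basis, by charge the IAO charge, at B3LYP-D3(BJ)/def2-SVP. On the position along the path, the transition state is early in all four paths. On average the two forming bonds stand at 34% of their change in bond order at the transition state of the endo ortho path, and on average the two forming bonds stand at 34% of their change in bond order at the transition state of the exo ortho path. For the meta connectivity, on average the two forming bonds stand at 34% of their change in bond order at the transition state of the endo meta path, and on average the two forming bonds stand at 35% of their change in bond order at the transition state of the exo meta path.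

The balance between the two new bonds is the next question. Here the computed structures give this order: in rising order of the synchronicity at the transition state: the endo ortho path, 0.68, and the exo ortho path, 0.71, about the same; the endo meta path, 0.87, and the exo meta path, 0.89, about the same. Within the ortho connectivity, at the transition state of the endo ortho path, C4-C3 is further along than C9-C6, and at the transition state of the exo ortho path, C9-C6 is less advanced than C4-C3.

The two alkene carbons can be compared through their charges, taken in the order C3, then C6. The endo ortho path carries -0.24 e on C3 at the transition state of the endo ortho path and -0.22 e on C6. The exo ortho path carries -0.23 e on C3 at the transition state of the exo ortho path and -0.22 e on C6. The endo meta path carries -0.27 e on C3 at the transition state of the endo meta path and -0.19 e on C6. The exo meta path carries -0.26 e on C3 at the transition state of the exo meta path and -0.19 e on C6.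

Turning to the products, in rising order of the reaction energy in electronic energy between the separate, relaxed molecules of the two sides at ωB97M-V/def2-TZVP//B3LYP-D3(BJ)/def2-SVP in the gas phase: the endo ortho path, -48.1 kcal/mol, and the endo meta path, -47.7 kcal/mol, and the exo meta path, -47.7 kcal/mol, and the exo ortho path, -47.5 kcal/mol, about the same.

A second set of barriers stands beside the first. The calculation has a barrier of 5.5 kcal/mol in electronic energy above the separated molecules at B3LYP-D3(BJ)/def2-SVP in the gas phase on the endo ortho path. Beside it stands a barrier of 6.2 kcal/mol in electronic energy above the separated molecules at B3LYP-D3(BJ)/def2-SVP in the gas phase on the exo ortho path. For the meta connectivity there is a barrier of 9.3 kcal/mol in electronic energy above the separated molecules at B3LYP-D3(BJ)/def2-SVP in the gas phase on the endo meta path. The last of the four is a barrier of 10.9 kcal/mol in electronic energy above the separated molecules at B3LYP-D3(BJ)/def2-SVP in the gas phase on the exo meta path.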